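`CO[B:8](OC)[CH2:1]/[CH:9]=[CH:5]/Cl.c1coc([CH:2]=[O:7])n1`

In the boron compound, boron B8 carries two methoxy groups and sits on the methylene end C1 of an allyl chain. Chlorine sits on C5 at the other end of that chain, with C9 between the two ends and a double bond between C9 and C5. In the aldehyde, the carbonyl carbon C2 carries an oxazole ring, attached through the ring carbon that lies between the ring oxygen and the ring nitrogen. The reaction as drawn is `CO[B:8](OC)[CH2:1]/[CH:9]=[CH:5]/Cl.c1coc([CH:2]=[O:7])n1>>CO[B:8](OC)[O:7][C@@H:2](c1ncco1)[C@H:5](Cl)[CH:9]=[CH2:1]`. The step drawn here, read from left to right, is an allylboration of an aldehyde.

The chlorine-bearing carbon meets the carbonyl carbon as C5-C2 forms, and boron meets the carbonyl oxygen as B8-O7 forms. C1-B8 breaks, which parts boron from the methylene end. Along the chain, C5-C9 drops to a single bond and C9-C1 rises to a double bond. In the aldehyde, O7-C2 drops to a single bond. At the saddle point the reacting atoms B8, C1, C9, C5, C2 and O7 form a ring of six atoms, in a boat shape. In the product, C5 bears chlorine and a terminal vinyl group, C2 bears the oxazole ring and O7, and B8 bears three oxygen atoms. C2 and C5 are both drawn as stereocentres.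

In this class two molecules meet at the saddle point; its barriers here are measured from the separated molecules, at B3LYP-D3(BJ)/def2-SVP, gas phase, on that level's own geometries and harmonic frequencies. At absolute zero the vibrations still hold energy, the zero-point energy; its change up to the saddle point corrects the electronic barrier. +0.7 kcal/mol: that is the correction of this step, whose barrier is 9.2 kcal/mol in electronic energy and 9.9 kcal/mol with zero-point energy. Four in five of 56 counted steps of the class show a correction from +1.4 kcal/mol to +2.4 kcal/mol, median +1.9 kcal/mol; this step's correction lies under that range. To estimate a further step of this class, add 1.9 kcal/mol to its electronic barrier and expect to be within 0.5 kcal/mol, as for at least four in five counted steps. Here: 11.1 kcal/mol by the sum, 9.9 kcal/mol by the calculation: 1.2 kcal/mol apart, outside the margin. This step's electronic barrier is better taken from ωB97M-V/def2-TZVP, which on the same geometries gives 17.8 kcal/mol.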